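`CC(N(C)C)[CH2:7][CH2:5][NH2:9]`

An amino group, N9, sits on C5, and C5 is bonded to the methylene carbon C7 in `CC(N(C)C)[CH2:7][CH2:5][NH2:9]>>[NH2+:9]=[CH-:5].CC(N(C)C)[CH3:7]`. This step is classed by the bonds that change in it: a carbon-hydrogen bond forms, a carbon-carbon bond breaks, a carbon-hydrogen bond breaks and a carbon-nitrogen single bond becomes a double bond; the other members are steps that start from one molecule, taken from two public data sets and computed anew, that share this pattern. The class takes in which changing bonds share an atom and leaves out all else in a structure; in size the members go up to 10 non-hydrogen atoms. The reactant `CC([CH2:7][CH2:5][NH2:9])N(C)C` is a chain of four carbons that holds two nitrogens: the primary amine N9 at one end, and a dimethylamino group on the third carbon counted from that end, a carbon that also bears the terminal methyl group. C5 and C7 each carry two hydrogens, and H5 is one of the pair on C5. C7 stands between C5 and the carbon with the dimethylamino group. Three bonds are at stake around these two methylene carbons. The C5-H5 bond breaks, the C7-H5 bond forms, and the C7-C5 bond breaks in the same step, which divides one molecule into two. In `[CH-:5]=[NH2+:9]`, C5-N9 is drawn as a double bond; C5 bears one hydrogen and a formal negative charge, and N9 bears two hydrogens and a formal positive charge. In `CC([CH3:7])N(C)C`, C7 is a methyl group that holds the former H5. At the saddle point, three of the four named atoms form a ring, and the fourth lies outside it. On geometries from B3LYP-D3(BJ)/def2-SVP throughout: electronic energies in the gas phase, with barriers from the minimum at the reactant end of the path. The barrier of this step: 82.9 kcal/mol at M06-2X/def2-TZVP; 82.6 kcal/mol at ωB97M-V/def2-TZVP; the move, -0.3 kcal/mol. In its class, 94 steps computed alike, the same change comes to -0.3 kcal/mol in the median and to between -1.1 kcal/mol and +1.1 kcal/mol in eight of ten: this step lies inside that span. A small median move, -0.3 kcal/mol: the allowance is what to mind; what carries over to a next step computed alike is the barrier at M06-2X/def2-TZVP plus the class's median, with an allowance of 1.4 kcal/mol, as an estimate of the barrier at ωB97M-V/def2-TZVP: the sum lay that near in eight of ten or more of the steps counted. Taken as it is, this step's barrier at M06-2X/def2-TZVP misses the one at ωB97M-V/def2-TZVP by 0.3 kcal/mol; once the median is added the distance is 0.0 kcal/mol (the sum: 82.6 kcal/mol): within the allowance. This step is itself among the 94 steps counted.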